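`CC(C)(C)[C:4](/[CH:3]=[N:7]/C)=[N+:5]=[N-:9]>>CC(C)(C)[c:4]1[cH:3][n:7](C)[n:9][n:5]1`

`C/[N:7]=[CH:3]/[CH:4]=[N+:5]=[N-:9]>>C[n:7]1[cH:3][cH:4][n:5][n:9]1`

Read from left to right, both reactions drawn here are of one class: each is a ring closure of an alpha-diazoimine to a 1,2,3-triazole.

The two structures differ at C4 alone: the tert-butyl member carries a tert-butyl group on that carbon, and the hydrogen member carries a hydrogen atom. In each reactant, C4 is the carbon of a diazo group, double-bonded to N5, the central nitrogen with the formal positive charge, which is in turn double-bonded to N9, the terminal nitrogen with the formal negative charge. C4 is also bonded to C3, the imine carbon, which bears one hydrogen atom and is double-bonded to N7, the imine nitrogen with its methyl group. The open chain thus runs N9, N5, C4, C3, N7, and its two ends join: N7-N9 forms, and no bond breaks as drawn. In the same step, C3-C4 gains double-bond character, and N7-C3 and C4-N5 each drop to a single bond. The varied group sits on C4, an end of C3-C4, and C4 stands next to neither end of the new bond: N5 lies between it and N9, C3 between it and N7. Each product is a neutral five-membered triazole ring of C3, C4, N5, N9 and N7, with the methyl group on N7 and the varied group on C4.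

No lower barrier is named where the two lie within 1.0 kcal/mol; the energies in both media rest on the geometries optimised in the gas phase; the zero of both barriers is the reactant at its lowest located minimum; electronic energy and the level B3LYP-D3(BJ)/def2-SVP apply to every barrier here. In the gas phase one finds a barrier of 10.1 kcal/mol for the tert-butyl member and of 7.9 kcal/mol for the hydrogen member; between the two lies a gap of 2.2 kcal/mol, the hydrogen member being the lower. The barriers in a conductor-like polarizable continuum model of toluene are 9.7 kcal/mol for the tert-butyl member and 8.2 kcal/mol for the hydrogen member; the gap is 1.5 kcal/mol, and the lower barrier is the hydrogen member's. From the gas phase to the conductor-like model of toluene the tert-butyl member's barrier moves by -0.4 kcal/mol and the hydrogen member's by +0.3 kcal/mol; taken as the hydrogen member's barrier less the tert-butyl member's, the gap is -2.2 kcal/mol in the gas phase and -1.5 kcal/mol in the conductor-like model of toluene, a move of 0.7 kcal/mol. Taking the counted pairs of the class together, 31 pairs of 31 reactions, 0.3 kcal/mol is the median size of a barrier's move and 0.3 kcal/mol that of a gap's; eight of ten gaps move by 0.5 kcal/mol or less; where the gap is called in the gas phase, in 18 pairs, the order holds in the conductor-like model of toluene in 17, turns in none and is too close to call in 1; this pair is one of those counted. For a further pair of this class, the gap in the conductor-like model of toluene is estimated as the gap in the gas phase, plus or minus 0.5 kcal/mol in eight cases of ten; a single barrier moves no further here than a gap: 0.3 kcal/mol in the median against 0.3 kcal/mol; these numbers are on the change of medium alone, not on how true the continuum model is. For this pair the gap's move is 0.7 kcal/mol: beyond the 0.5 kcal/mol that covers eight cases of ten; the hydrogen member has the lower barrier in the gas phase and in the conductor-like model of toluene alike: the order holds.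

How often such an estimate holds was counted on some computed cases of the class; for further cases it may hold less often.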